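`O=C([NH:5]Cc1cnc2scc(-c3ccc(Br)cc3)n12)[CH2:7][N:3]([C:1]([CH3:4])=[O:6])[CH3:2]`

We begin at C1-N3, the bond that joins an acetyl carbonyl to a nitrogen carrying no hydrogen. Here is the whole molecule: `O=C([NH:5]Cc1cnc2scc(-c3ccc(Br)cc3)n12)[CH2:7][N:3]([C:1]([CH3:4])=[O:6])[CH3:2]`. The motion is a turn about the carbon-nitrogen bond of a tertiary amide. On C1 sit O6 and the methyl group C4. On N3 sit the methyl group C2 and the methylene C7. From C7 the chain runs on to a further amide, whose nitrogen carries H5 and a methylene group. That methylene leads to a fused pair of aromatic rings holding sulfur and nitrogen, and these rings carry a bromophenyl group at the far end.

The drawing leaves several things open. Does N3 keep its three bonds in one plane on the way over? Which way do C2 and C7 lean at the top? Can H5, out on the chain, reach O6? How tall is the barrier, and do the two end points differ in energy?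

The source of the geometries and energies is a neural network potential named OrbMol v2. We take the torsions first, watching the groups on N3 swing past the carbonyl. C2 and C7 trade places: C2 is on the side of O6 in the first minimum, C7 in the second minimum. The torsion angle O6-C1-N3-C2 goes from about 5° in the first minimum to 70° at the transition state and to about -175° in the second minimum. The torsion angle O6-C1-N3-C7 reads -69° in the transition structure, against about 175° in the first minimum and about -10° in the second minimum. At the saddle point C2 and C7 straddle the carbonyl plane and lean toward O6.

Now we look at the turning bond and at the nitrogen it ends on. C1-N3 goes from 1.37 Å through 1.44 Å in the transition structure to 1.37 Å. The sum of the three bond angles at N3 goes from 360° in the first minimum to about 345° at the transition state and to 359° in the second minimum.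

Then we read what C1 carries, its oxygen and its methyl group. In the first minimum C1-O6 is 1.22 Å, at the saddle point 1.21 Å, in the second minimum 1.22 Å. C1-C4 is 1.51 Å in the first minimum, 1.50 Å at the transition state and 1.51 Å in the second minimum.

The chain from C7 comes into play last. Starting at H5, we can trace a path through its nitrogen, the carbonyl carbon beside C7, then C7, N3, C1 and O6, and this path can fold back on itself. At the saddle point the contact H5···O6 stands at 1.9 Å; it is 3.5 Å in the first minimum and 3.3 Å in the second minimum.

OrbMol v2 was fitted to ωB97M-V with def2-TZVPD. We now turn to the energies at these same three points. Numbers mean gas-phase electronic energy, counted from the starting minimum. On this scale we read a barrier of 16.7 kcal/mol. A single initial conformer underlies the barrier. The end minus the start comes to 0.6 kcal/mol, and the two count as level. Only one of the two paths over the top was followed.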